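`O=[N+]([O-])/[CH:1]=[CH:9]/[CH:6]=[CH2:8].Fc1cccc(C[CH:3]=[O:7])c1`

We need two new bonds, C1-C3 and C8-O7, and the whole change stands in one line on the board: `O=[N+]([O-])/[CH:1]=[CH:9]/[CH:6]=[CH2:8].Fc1cccc(C[CH:3]=[O:7])c1>>O=[N+]([O-])[C@H:1]1[CH:9]=[CH:6][CH2:8][O:7][C@@H:3]1Cc1cccc(F)c1`. The step drawn here, read from left to right, is a hetero-Diels-Alder reaction of a diene with a heterodienophile. Let us read the rest off the drawing. C3-O7 drops to a single bond, and so do C1-C9 and C6-C8, while C9-C6 rises to a double bond. The nitro group stays on C1, and the fluorophenyl ring stays on C3 through its methylene. The product as drawn has a six-membered ring running C1, C9, C6, C8, O7, C3.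

The saddle point and the minima on both sides were optimised at B3LYP-D3(BJ)/def2-SVP in gas phase, and every other level is a single point on those structures. At the saddle point the reacting atoms form a ring of six atoms, and its shape is exo. What is open? How high does the saddle point lie, what is the reaction energy, and how far does each number differ from level to level?

Let us fix the convention: what follows is electronic energy at B3LYP-D3(BJ)/def2-SVP in the gas phase, with each barrier counted from the separated molecules, wherever nothing else is named. The calculation places the saddle point at a barrier of 13.7 kcal/mol in electronic energy above the separated molecules at B3LYP-D3(BJ)/def2-SVP in the gas phase. For the overall change we write a reaction energy of -28.6 kcal/mol in electronic energy between the separate, relaxed molecules of the two sides at B3LYP-D3(BJ)/def2-SVP in the gas phase.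

We begin by taking the dispersion term away and keeping the basis set, which brings us to a barrier of 25.4 kcal/mol in electronic energy above the separated molecules at B3LYP/def2-SVP//B3LYP-D3(BJ)/def2-SVP in the gas phase. The overall change now stands at a reaction energy of -19.4 kcal/mol in electronic energy between the separate, relaxed molecules of the two sides at B3LYP/def2-SVP//B3LYP-D3(BJ)/def2-SVP in the gas phase. At B3LYP-D3(BJ)/def2-SVP, in electronic energy, the D3(BJ) dispersion term lowers the barrier, counted from the separated molecules, by 11.7 kcal/mol.

Now we put the dispersion term back and turn to the basis sets. One alternative gives a barrier of 13.4 kcal/mol in electronic energy above the separated molecules at B3LYP-D3(BJ)/6-31G(d)//B3LYP-D3(BJ)/def2-SVP in the gas phase. Beside it on the board goes a reaction energy of -27.4 kcal/mol in electronic energy between the separate, relaxed molecules of the two sides at B3LYP-D3(BJ)/6-31G(d)//B3LYP-D3(BJ)/def2-SVP in the gas phase. Going from B3LYP-D3(BJ)/def2-SVP to B3LYP-D3(BJ)/6-31G(d)//B3LYP-D3(BJ)/def2-SVP, in electronic energy in the gas phase, moves the barrier, counted from the separated molecules, by 0.3 kcal/mol: the two values count as about the same.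

The next basis set brings a barrier of 19.7 kcal/mol in electronic energy above the separated molecules at B3LYP-D3(BJ)/def2-TZVP//B3LYP-D3(BJ)/def2-SVP in the gas phase. Its entry for the overall change is a reaction energy of -19.7 kcal/mol in electronic energy between the separate, relaxed molecules of the two sides at B3LYP-D3(BJ)/def2-TZVP//B3LYP-D3(BJ)/def2-SVP in the gas phase. Going from B3LYP-D3(BJ)/def2-SVP to B3LYP-D3(BJ)/def2-TZVP//B3LYP-D3(BJ)/def2-SVP, in electronic energy in the gas phase, raises the barrier, counted from the separated molecules, by 6.0 kcal/mol.

Two levels remain, each with a new functional and a new basis set. We write down a barrier of 18.6 kcal/mol in electronic energy above the separated molecules at M06-2X/6-311+G(d,p)//B3LYP-D3(BJ)/def2-SVP in the gas phase. Under it goes a reaction energy of -30.6 kcal/mol in electronic energy between the separate, relaxed molecules of the two sides at M06-2X/6-311+G(d,p)//B3LYP-D3(BJ)/def2-SVP in the gas phase. Going from B3LYP-D3(BJ)/def2-SVP to M06-2X/6-311+G(d,p)//B3LYP-D3(BJ)/def2-SVP, in electronic energy in the gas phase, raises the barrier, counted from the separated molecules, by 4.9 kcal/mol.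

The last entry on our board is a barrier of 22.8 kcal/mol in electronic energy above the separated molecules at ωB97X-D/def2-TZVP//B3LYP-D3(BJ)/def2-SVP in the gas phase. With it we note a reaction energy of -26.4 kcal/mol in electronic energy between the separate, relaxed molecules of the two sides at ωB97X-D/def2-TZVP//B3LYP-D3(BJ)/def2-SVP in the gas phase. Going from B3LYP-D3(BJ)/def2-SVP to ωB97X-D/def2-TZVP//B3LYP-D3(BJ)/def2-SVP, in electronic energy in the gas phase, raises the barrier, counted from the separated molecules, by 9.1 kcal/mol.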